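`c1cc([C:2]2=[CH:7][C@@H:1]3O[C@H:3]2[CH:4]=[CH:9]3)co1`

I need two bonds broken, C3-C2 and C1-C7, in `c1cc([C:2]2=[CH:7][C@@H:1]3O[C@H:3]2[CH:4]=[CH:9]3)co1>>o1[cH:3][cH:4][cH:9][cH:1]1.c1cc([C:2]#[CH:7])co1`. No bond forms between atoms that were apart. I read the skeleton next. C1 and C3 are the bridgeheads, and the oxygen atom links them. Two carbon bridges run between them as well: C9 and C4 on one side, C7 and C2 on the other. C2 carries a furan ring as its substituent. C7 carries a hydrogen. With C3-C2 and C1-C7 broken, C1, C9, C4, C3 and the oxygen remain as one ring. That ring in the drawn furan has five atoms. C2 and C7 leave with the substituent ring. C3-C4 rises to a double bond, and so does C9-C1. C4-C9 drops to a single bond. C7-C2 goes from double to triple as drawn. As drawn, from left to right, this step is a retro-Diels-Alder loss of an alkyne from a 7-oxanorbornadiene to a furan.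

Three things are open. How high is the saddle point of this step? How far does that height move with the method, and with a continuum around the molecule? Where does the step end in energy?

I take the height now, and I fix my convention for it. What follows is electronic energy at ωB97M-V/def2-TZVP on geometries from B3LYP-D3(BJ)/def2-SVP in the gas phase wherever nothing else is named, with each barrier counted from the reactant at its lowest located minimum. The calculation finds a barrier of 42.6 kcal/mol in electronic energy above the reactant at its lowest located minimum at ωB97M-V/def2-TZVP//B3LYP-D3(BJ)/def2-SVP in the gas phase for this saddle point.

Now the method changes. With the saddle point and the minima on both sides kept as optimised at B3LYP-D3(BJ)/def2-SVP, the barrier in electronic energy above the reactant at its lowest located minimum in the gas phase comes to 37.0 kcal/mol at B3LYP-D3(BJ)/def2-SVP, 35.6 kcal/mol at B3LYP-D3(BJ)/def2-TZVP, 41.0 kcal/mol at M06-2X/6-31G(d), 38.9 kcal/mol at M06-2X/def2-TZVP and 42.6 kcal/mol at ωB97M-V/def2-TZVP. I go through the shifts one at a time. With the basis set changed alone, in electronic energy in the gas phase, the change from B3LYP-D3(BJ)/def2-SVP to B3LYP-D3(BJ)/def2-TZVP//B3LYP-D3(BJ)/def2-SVP lowers the barrier, counted from the reactant at its lowest located minimum, by 1.4 kcal/mol. With functional and basis set both changed, in electronic energy in the gas phase, the change from B3LYP-D3(BJ)/def2-SVP to M06-2X/6-31G(d)//B3LYP-D3(BJ)/def2-SVP raises the barrier, counted from the reactant at its lowest located minimum, by 4.0 kcal/mol. Keeping that functional and taking the other basis set, in electronic energy in the gas phase, the change from B3LYP-D3(BJ)/def2-SVP to M06-2X/def2-TZVP//B3LYP-D3(BJ)/def2-SVP raises the barrier, counted from the reactant at its lowest located minimum, by 2.0 kcal/mol.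

Last, I surround the molecule with a continuum. One solvent comes with two models. Going from the gas phase to a conductor-like polarizable continuum model of acetonitrile at B3LYP-D3(BJ)/def2-SVP, in electronic energy, moves the barrier, counted from the reactant at its lowest located minimum, by 1.0 kcal/mol, which counts as about the same. Beside it, going from the gas phase to the SMD (solvation model based on density) continuum model of acetonitrile at B3LYP-D3(BJ)/def2-SVP, in electronic energy, raises the barrier, counted from the reactant at its lowest located minimum, by 1.6 kcal/mol. The other solvent comes the same way. Going from the gas phase to a conductor-like polarizable continuum model of toluene at B3LYP-D3(BJ)/def2-SVP, in electronic energy, moves the barrier, counted from the reactant at its lowest located minimum, by 0.5 kcal/mol, which counts as about the same. Beside it, going from the gas phase to the SMD (solvation model based on density) continuum model of toluene at B3LYP-D3(BJ)/def2-SVP, in electronic energy, raises the barrier, counted from the reactant at its lowest located minimum, by 1.3 kcal/mol.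

I turn to the end of the path, with the furan and the alkyne apart. The step carries a reaction energy of 10.2 kcal/mol in electronic energy between the minima at the two ends of the path at ωB97M-V/def2-TZVP//B3LYP-D3(BJ)/def2-SVP in the gas phase. The path also shows a reaction energy of 6.8 kcal/mol in electronic energy between the minima at the two ends of the path at B3LYP-D3(BJ)/def2-SVP in the gas phase.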